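`C=C=[CH:3][NH:5]/[CH:2]=[N:8]/C`

The ring of four atoms in which the bonds change, C3, N5, C2 and N8, stands at the saddle point of this reaction: `C=C=[CH:3][NH:5]/[CH:2]=[N:8]/C>>[H]/[N:5]=[CH:2]/[N:8](C)[CH:3]=C=C`. What changes in this step is this: a carbon-nitrogen bond forms, a carbon-nitrogen bond breaks, a carbon-nitrogen single bond becomes a double bond and a carbon-nitrogen double bond becomes a single bond; the class of this step holds steps that start from one molecule, taken from a public data set and computed anew, that share one pattern of such changes with it. The class takes in which changing bonds share an atom and leaves out all else in a structure; in size the members go up to 9 non-hydrogen atoms. Reactant and product are neutral, open-chain isomers, and both are amidines. In the reactant `C=C=[CH:3][NH:5]/[CH:2]=[N:8]/C`, C2 bears one hydrogen and lies between the two nitrogen atoms, joined to N5 by a single bond and to N8 by a double bond. N8 carries a methyl group. N5 carries one hydrogen and an allenyl group, attached through C3. That carbon bears one hydrogen and is double-bonded to the central carbon of the allene unit, which is in turn double-bonded to a terminal methylene group. Of the two nitrogen atoms, only N5 is bonded to C3 in the reactant. In this one step, N5-C3 breaks and C3-N8 forms, which transfers the allenyl group from N5 to N8. In the same step, N5-C2 rises to a double bond and C2-N8 drops to a single bond. In the product `[H]/[N:5]=[CH:2]/[N:8](C)[CH:3]=C=C`, N8 has three single bonds, to the methyl group, C2 and C3, while N5 bears its hydrogen and a new double bond to C2. The two barriers are taken from the minimum at the reactant end of the path; one level serves throughout, B3LYP-D3(BJ)/def2-SVP in the gas phase, for geometries and harmonic frequencies too; in this class one molecule passes through the saddle point. At absolute zero the vibrations still hold energy, the zero-point energy; its change up to the saddle point corrects the electronic barrier. In electronic energy the barrier is 67.3 kcal/mol, with zero-point energy 64.7 kcal/mol: this step's correction comes to -2.6 kcal/mol. Among 76 steps of this class the correction runs from -3.1 kcal/mol to -1.5 kcal/mol in four cases of five, with -2.2 kcal/mol as its median; the step told here lies inside that range. Taking 2.2 kcal/mol off the electronic barrier of each of these steps gave the one with zero-point energy to within 0.9 kcal/mol in at least four cases in five: the margin to keep. Here: 67.3 kcal/mol less 2.2 kcal/mol leaves 65.1 kcal/mol, against 64.7 kcal/mol computed: 0.4 kcal/mol apart, inside the margin.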